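`c1ccc([N-:8][N+:2]#[CH:4])cc1.C1C[C:5](=[O:6])C1`

Start with the ring in which the bonds change: five atoms, N8, N2, C4, O6 and C5, and you can pick them out of the step as drawn, `c1ccc([N-:8][N+:2]#[CH:4])cc1.C1C[C:5](=[O:6])C1>>c1ccc([N:8]2[N:2]=[CH:4][O:6][C:5]23CCC3)cc1`. The step drawn here, read from left to right, is a 1,3-dipolar cycloaddition of a nitrile imine to a carbonyl group.

What do you see on the left? One molecule is the nitrile imine `[CH:4]#[N+:2][N-:8]c1ccccc1`, a chain of three reacting atoms. C4 is its terminal carbon and carries one hydrogen, N2 in the middle bears a formal plus charge, and N8 bears a formal minus charge and the phenyl group. The other molecule is cyclobutanone, `[O:6]=[C:5]1CCC1`, whose carbonyl group is made up of C5 and O6. And on the right? One neutral molecule, `C1=NN(c2ccccc2)C2(CCC2)O1`.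

Which bonds are new? C4-O6 forms and N8-C5 forms, and with these two bonds the five-membered ring closes. It holds two nitrogens, one oxygen and two carbons. What is lost? The triple bond C4-N2 drops to a double bond, and the carbonyl bond O6-C5 drops to a single bond. Both formal charges are gone from the product as drawn. Where does that leave C5? It is a spiro carbon, shared by the new ring and the four-membered ring of the ketone.

The geometries, the harmonic frequencies and the energies all come from one level, B3LYP-D3(BJ)/def2-SVP in the gas phase; in this class two molecules become one; for both reaction energies the reactant side's energy is taken off the product side's: a difference between the separate, relaxed molecules of the two sides; 298.15 K, every species an ideal gas at 1 atm. The electronic reaction energy of this step, -48.6 kcal/mol, becomes -28.8 kcal/mol in free energy: the correction amounts to +19.8 kcal/mol. +15.5 kcal/mol is the entropy term by itself: two freely moving molecules have become one, which trades translation and rotation for vibration; zero-point energy and thermal enthalpy make up the other +4.3 kcal/mol of the correction. Leaving the class aside and counting all 22,021 computed steps in which two molecules become one, none larger than 28 non-hydrogen atoms, around a median of +18.1 kcal/mol, four in five of the corrections lie from +16.1 kcal/mol to +19.7 kcal/mol; for a step whose class is not counted, that gives: electronic reaction energy plus 18.1 kcal/mol, margin 2.0 kcal/mol. That margin comes from the classes counted, most of them cycloadditions, and does not hold for every class: many steps that join two molecules add only about 15 kcal/mol. For the 67 steps counted in this class alone the correction has a median of +19.0 kcal/mol and spans +17.7 kcal/mol to +20.1 kcal/mol in four cases of five; the step told here stands inside that range. The finer rule puts the reaction energy in free energy of a further step of the class at its electronic reaction energy plus 19.0 kcal/mol, margin 1.3 kcal/mol (how far that range reaches from its median); both margins are on the correction between the two kinds of energy, neither on the level's own error. For this step the coarser estimate is -30.5 kcal/mol, the computed value -28.8 kcal/mol: 1.7 kcal/mol away, inside the coarser rule's margin of 2.0 kcal/mol. By the class's rule the estimate is -48.6 kcal/mol plus 19.0 kcal/mol, or -29.6 kcal/mol: a gap of 0.8 kcal/mol to the computed -28.8 kcal/mol, inside that rule's margin of 1.3 kcal/mol; on this step the class's rule is the closer of the two.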